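What happens when this ketene meets an aldehyde on a benzene ring, and how high is the barrier?

Let us take the atoms one at a time, starting with the ketene, `CC[C:4](C)=[C:2]=O`. C4 carries an ethyl group and a methyl group, and a double bond joins it to C2. C2 has two neighbours, C4 and the oxygen of its own second double bond. The aldehyde is `N#Cc1cccc([CH:8]=[O:6])c1`. Its C8 carries one hydrogen and a benzene ring, and a double bond joins it to O6. That ring also bears a cyano group, meta to C8. Neither molecule carries a formal charge.

Now look at what the two make, `CC[C@:4]1(C)[C:2](=O)[O:6][C@@H:8]1c1cccc(C#N)c1`. The product has a four-membered ring of three carbons and one oxygen, and one of those carbons bears a carbonyl oxygen outside the ring. Reading the connections from the drawing, C4 is bonded to C8, and C2 is bonded to O6. C4 has three neighbours in the ketene and four in the product: the ethyl group, the methyl group, C2 and C8. C8 has three neighbours in the aldehyde and four in the product: its hydrogen, the benzene ring, O6 and C4. O6 has one neighbour in the aldehyde and two in the product, and C2 has two in the ketene and three in the product. Every atom of both molecules appears in the product. C4 and C8 are stereocentres as drawn. The drawings end there, and the height of the pass between the two sides needs the saddle point.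

Each number in a solvent rests on single points at the gas-phase geometries, in electronic energy at B3LYP-D3(BJ)/def2-SVP, and is set against the gas phase; the barrier is counted from the complex of the two partners; up to 0.5 kcal/mol counts as about the same.

The calculation finds a barrier of 28.0 kcal/mol in the gas phase for this step.

In acetonitrile the conductor-like model raises the barrier by 0.3 kcal/mol and SMD raises it by 0.3 kcal/mol: both count as about the same as in the gas phase.

In toluene the conductor-like model raises the barrier by 0.2 kcal/mol and SMD raises it by 0.1 kcal/mol: both count as about the same as in the gas phase.

Between the two solvents in the conductor-like model the barrier differs by 0.1 kcal/mol, which counts as about the same.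

The charges are IAO charges.

The labelled atoms are, as drawn, C4 and C2 of the ketene and C8 and O6 of the aldehyde group; C4-C8 and C2-O6 form as new bonds, C4-C2 drops to a single bond, and C8-O6 drops to a single bond.

Signs aside, the labelled atoms bear about as much charge at the transition state as at the reactant end of the path.

Take 100 steps computed alike whose labelled atoms bear about as much charge, signs aside, at the transition state: acetonitrile in the conductor-like model lowers the barrier in 47 of them, leaves it about the same in 35 and raises it in 18; this step is among the 35 with about the same barrier; in SMD acetonitrile leaves this step's barrier about the same.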